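`[CuH:3]<-1(<-[C]2N(c3c(cc(C)cc3C)C)CCN2c2c(C)cc(cc2C)C)<-[CH2:1]=[CH:4]1Cc1c(OC)ccc(/C=C/C(/C=C/c2ccccc2Cl)=O)c1`

Our organic partner is a terminal alkene, an allyl group on a benzene ring that also carries a methoxy group and a dienone ending in a chlorophenyl ring, and it is bound to copper through C1 and C4. Here is the step, with the starting complex on the left and the alkyl copper on the right: `[CuH:3]<-1(<-[C]2N(c3c(cc(C)cc3C)C)CCN2c2c(C)cc(cc2C)C)<-[CH2:1]=[CH:4]1Cc1c(OC)ccc(/C=C/C(/C=C/c2ccccc2Cl)=O)c1>>[Cu:3](<-[C]1N(c2c(cc(C)cc2C)C)CCN1c1c(C)cc(cc1C)C)[CH2:1][CH2:4]Cc1c(ccc(c1)/C=C/C(/C=C/c1c(Cl)cccc1)=O)OC`

A word on reading the sketch: arrows mark atoms through which ligands lend electrons to the metal, and neighbouring carbons with arrows are held side-on as one unit. In the starting complex Cu3 carries a dimesityl imidazolidinylidene carbene. Copper also carries H3, and C1-C4 is the alkene bond. C1 is the end carbon of that alkene, and C4 is the carbon that bears the benzylic methylene. As drawn, C4-H3 forms while Cu3-H3 and Cu3-C4 break. The step is the shift of a hydride from copper to the inner carbon of a bound alkene.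

Look now at the right-hand side of the drawing. Cu3 sits on C1 and keeps its carbene, C4 has become a methylene carrying the former H3, and the chain from copper to the benzene ring is unbranched. The dienone and the chlorophenyl ring come through the step untouched.

The drawing leaves some things open. Which way round does the hydride add to the alkene? The direction of addition was fixed by the drawing and not found by the calculation, and the direction with Cu3 on C4 is not told here. Does the dienone, or some other part of the molecule, compete for the hydride? Whether the hydride would take another group of the molecule first was not examined. What spin state does the complex take? The complex was treated as a singlet at all three points.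

The source of both geometries and energies is OrbMol v2 (a neural network potential); the potential was trained to reproduce ωB97M-V/def2-TZVPD, and a small network, taught at that level on copper hydride insertions that leave copper on the inner carbon and on like steps at other metals, but on none that leave copper on the end carbon, corrected both geometries and energies.

Now follow the shape along the path, starting with the hydrogen that moves. Cu3-H3 goes from 1.57 Å in the first minimum to 1.61 Å at the saddle. C4-H3 comes to 1.59 Å at the saddle point. Next come the carbons of the alkene and their hold on the metal. Cu3-C4 is 2.06 Å in the first minimum and 2.03 Å in the transition structure. C4-C1 runs from 1.38 Å in the first minimum to 1.45 Å in the transition structure. No bond lengths are quoted for the end, as too few were checked.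

What does the climb cost, and where does the step finish?

Numbers mean gas-phase electronic energy, counted from the starting minimum.

The path passes over a saddle point 15.2 kcal/mol above the start.

One starting conformer underlies the barrier.

The second minimum sits 16.7 kcal/mol below the first. Electronic energies contain no zero-point energy, and a hydrogen moves in this step.

Only this one step of the cycle was computed.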